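What does the drawing settle before any energy enters? Here is the step: `C[C@@H:5]1[C:6](c2ccoc2)=[CH:2][CH2:7][S:4]1(=O)=O>>C/[CH:5]=[C:6](\c1ccoc1)[CH:2]=[CH2:7].O=[S:4]=O`. The ring on the left has five members: S4, C5, C6, C2 and C7. A methyl group sits on C5, which is bonded to S4. A furan ring sits on C6, the neighbour of C5. C2 carries one hydrogen, C7 carries two and is bonded to S4, and S4 carries two oxygens.

As drawn, from left to right, this step is a cheletropic loss of sulfur dioxide from a 3-sulfolene to a diene.

The drawing also names the changes: C5-S4 and C7-S4 break, C5-C6 rises to a double bond, C2-C7 rises to a double bond, and C6-C2 drops to a single bond. Nothing in it says what the step costs. A barrier belongs to a level, so the structures need a source. The saddle point and the minima on both sides were optimised at B3LYP-D3(BJ)/def2-SVP, and every other level here is a single point on those structures. How high is the barrier at that level? How far does the number differ at the others? The level is B3LYP-D3(BJ)/def2-SVP in the gas phase and the energies are given in electronic energy, unless something else is named; a barrier is counted from the reactant at its lowest located minimum.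

A sceptic asks about the basis set at the outset: what happens when only that is exchanged? Going from B3LYP-D3(BJ)/def2-SVP to B3LYP-D3(BJ)/6-31G(d)//B3LYP-D3(BJ)/def2-SVP, in electronic energy in the gas phase, raises the barrier, counted from the reactant at its lowest located minimum, by 2.3 kcal/mol. And with the other basis set? Going from B3LYP-D3(BJ)/def2-SVP to B3LYP-D3(BJ)/def2-TZVP//B3LYP-D3(BJ)/def2-SVP, in electronic energy in the gas phase, raises the barrier, counted from the reactant at its lowest located minimum, by 4.4 kcal/mol. What if the functional is exchanged as well? Two remaining levels answer that, each with its own basis set. Going from B3LYP-D3(BJ)/def2-SVP to ωB97M-V/def2-TZVP//B3LYP-D3(BJ)/def2-SVP, in electronic energy in the gas phase, raises the barrier, counted from the reactant at its lowest located minimum, by 13.1 kcal/mol. Going from B3LYP-D3(BJ)/def2-SVP to ωB97X-D/6-311+G(d,p)//B3LYP-D3(BJ)/def2-SVP, in electronic energy in the gas phase, raises the barrier, counted from the reactant at its lowest located minimum, by 8.8 kcal/mol.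

Those are differences; what are the barriers themselves? The reference for all the shifts is a barrier in electronic energy above the reactant at its lowest located minimum at B3LYP-D3(BJ)/def2-SVP in the gas phase that comes to 21.3 kcal/mol. In the same order, the next entry is a barrier in electronic energy above the reactant at its lowest located minimum at B3LYP-D3(BJ)/6-31G(d)//B3LYP-D3(BJ)/def2-SVP in the gas phase that comes to 23.6 kcal/mol. Then stands a barrier in electronic energy above the reactant at its lowest located minimum at B3LYP-D3(BJ)/def2-TZVP//B3LYP-D3(BJ)/def2-SVP in the gas phase that comes to 25.6 kcal/mol. The other functionals bring a barrier in electronic energy above the reactant at its lowest located minimum at ωB97M-V/def2-TZVP//B3LYP-D3(BJ)/def2-SVP in the gas phase that comes to 34.4 kcal/mol. The last entry is a barrier in electronic energy above the reactant at its lowest located minimum at ωB97X-D/6-311+G(d,p)//B3LYP-D3(BJ)/def2-SVP in the gas phase that comes to 30.0 kcal/mol.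

Now the two sides of the drawing: `C[C@@H]1C(c2ccoc2)=CCS1(=O)=O` on the left, `C=C/C(=C/C)c1ccoc1` and `O=S=O` on the right. How far apart do they lie? The reference entry is a reaction energy in electronic energy between the separate, relaxed molecules of the two sides at B3LYP-D3(BJ)/def2-SVP in the gas phase that comes to 12.2 kcal/mol. Next stands a reaction energy in electronic energy between the separate, relaxed molecules of the two sides at B3LYP-D3(BJ)/6-31G(d)//B3LYP-D3(BJ)/def2-SVP in the gas phase that comes to 15.4 kcal/mol. Then comes a reaction energy in electronic energy between the separate, relaxed molecules of the two sides at B3LYP-D3(BJ)/def2-TZVP//B3LYP-D3(BJ)/def2-SVP in the gas phase that comes to 15.9 kcal/mol. The other functionals bring a reaction energy in electronic energy between the separate, relaxed molecules of the two sides at ωB97M-V/def2-TZVP//B3LYP-D3(BJ)/def2-SVP in the gas phase that comes to 20.0 kcal/mol. The last entry is a reaction energy in electronic energy between the separate, relaxed molecules of the two sides at ωB97X-D/6-311+G(d,p)//B3LYP-D3(BJ)/def2-SVP in the gas phase that comes to 15.1 kcal/mol.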